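`CO[CH2:7][C:2][Cl:3]`

The bonds to make and break are H7-C2 and H7-C7, and both stand in `CO[CH2:7][C:2][Cl:3]>>CO/[CH:7]=[CH:2]/[Cl:3]`: H7-C2 forms, H7-C7 breaks, and C7-C2 rises to a double bond while the hydrogen H7 moves across from C7 to its neighbour C2. C2 starts with two neighbours, Cl3 and C7, and ends with three. The cyclopentyl member is `Cl[C:2][CH2:7]C1CCCC1>>Cl/[CH:2]=[CH:7]/C1CCCC1`, with the same bonds on the move. The methoxy member has its oxygen bound straight to C7; the cyclopentyl member has a cyclopentyl group there. Nothing else differs between the two. The change sits right on an atom that loses a bond: C7 gives up H7.

Three things are open. How high is the barrier with each group on C7? How far have H7-C7 and H7-C2 come at the transition state in each member? What charge sits on the atoms taking part?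

Start with the energy. For the energies, here the level is ωB97M-V/def2-TZVP//B3LYP-D3(BJ)/def2-SVP in the gas phase, energies are told in electronic energy and a barrier is measured from the minimum at the reactant end of the path, save where something else is named. The calculation finds that going from the cyclopentyl member to the methoxy member lowers the barrier in electronic energy above the minimum at the reactant end of the path at ωB97M-V/def2-TZVP//B3LYP-D3(BJ)/def2-SVP in the gas phase by 4.0 kcal/mol, from 8.6 kcal/mol to 4.6 kcal/mol.

Now the top of the path in each member. For the bonds and atoms there, the bond orders are of Wiberg's kind, in the IAO basis and the charges are IAO charges, at B3LYP-D3(BJ)/def2-SVP. The group sits on C7. The bond to ask about next is H7-C7, the one that has to let go of the hydrogen. How far has it gone in each member? The share of its change in bond order that H7-C7 has made at the transition state of the cyclopentyl member, 47%, is larger than that at the transition state of the methoxy member, 35%. The other end of the move is C2, where the hydrogen lands. How far has H7-C2 come? The share of its change in bond order that H7-C2 has made at the transition state of the methoxy member, 32%, is smaller than that at the transition state of the cyclopentyl member, 45%. Now one bond against the other: at the transition state of the methoxy member, H7-C7 and H7-C2 are about equally far along. And where along the path does each top stand? The transition state of the methoxy member is early, and the transition state of the cyclopentyl member is central.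

The atom that carries the group comes next. What charge does C7 have in each member? The charge on C7 at the transition state of the methoxy member, 0.03 e, is more positive than that at the transition state of the cyclopentyl member, -0.10 e. Then the hydrogen on the move and the carbon taking it: the charge on H7 at the transition state of the methoxy member, 0.21 e, is more negative than that at the transition state of the cyclopentyl member, 0.24 e, and the charge on C2 at the transition state of the cyclopentyl member, -0.28 e, and that at the transition state of the methoxy member, -0.28 e, are about the same.

Last, the product end of the path. Where does each step end? The reaction energy in electronic energy between the minima at the two ends of the path at ωB97M-V/def2-TZVP//B3LYP-D3(BJ)/def2-SVP in the gas phase for the cyclopentyl member, -58.1 kcal/mol, is higher than that for the methoxy member, -60.8 kcal/mol. Does the share of bond change made by H7-C2 at the transition state go along with the barrier in this pair? In this pair the lower barrier in electronic energy above the minimum at the reactant end of the path at ωB97M-V/def2-TZVP//B3LYP-D3(BJ)/def2-SVP in the gas phase goes with the smaller share of its change in bond order that H7-C2 has made at the transition state.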